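`CN(C)C(=O)C1CC[C:7](=[O+:9][O-:3])[CH2:8]C1`

Notes to self, carbonyl oxide step. The ring has six carbons. On the left, C7 is a ring carbon with a double bond to O9, and O9 carries O3 at the end of the chain. The formal plus charge stands on O9, the formal minus on O3. C7 bears no hydrogen. C8 is the ring methylene next to C7, and H8 is one of its two hydrogens. The dimethylamide group sits on the ring carbon opposite C7, joined through its carbonyl carbon, with two methyl groups on the nitrogen.

The step as drawn: `CN(C)C(=O)C1CC[C:7](=[O+:9][O-:3])[CH2:8]C1>>CN(C)C(=O)[C@H]1CC[C:7]([O:9][OH:3])=[CH:8]C1`

The step drawn here, read from left to right, is a 1,4-shift of a hydrogen from the syn alkyl group of a carbonyl oxide to its end oxygen.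

Reading the two sides against each other: H8-O3 forms and H8-C8 breaks. C8-C7 rises to a double bond, and C7-O9 drops to a single bond. The two oxygens stay joined on both sides, and the formal charges are gone on the right, where O3 ends up carrying the former H8. The right side also has a defined stereocentre at the ring carbon bearing the dimethylamide group, while the left side is drawn with none.

Energies and the place of the saddle point have to come from the calculation. Convention for these notes: the setting, unless another is named: electronic energy, B3LYP-D3(BJ)/def2-SVP, the gas phase, with a barrier measured from the minimum at the reactant end of the path. Also, the bond orders are of Wiberg's kind, in the IAO basis. The path has a single stage.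

Watch H8 between C8 and O3. Once 5% of the stretch of the path in which the bonds change lies behind, the electronic energy at B3LYP-D3(BJ)/def2-SVP in the gas phase has come to 4.8 kcal/mol above the minimum at the reactant end of the path; H8-O3 measures 1.98 Å (bond order 0.06), H8-C8 measures 1.11 Å (0.86).

Where does the transition state lie? The transition state comes at 40% of the stretch of the path in which the bonds change.

How far have the bond changes come there? Judged by how far the bond changes have come at the transition state, 42% on average (under 40% early, over 60% late), the transition state is central; the per cent of the stretch says where it lies on the way, which is another measure.

How high is the barrier? Along this path the calculation gives a 14.6 kcal/mol barrier in electronic energy above the minimum at the reactant end of the path at B3LYP-D3(BJ)/def2-SVP in the gas phase. Right beside it stands a 14.4 kcal/mol barrier in electronic energy above the minimum at the reactant end of the path at ωB97M-V/def2-TZVP//B3LYP-D3(BJ)/def2-SVP in the gas phase.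

Now H8-O3 and H8-C8 at the saddle point, with H8 between O3 and C8. Once 40% of the stretch of the path in which the bonds change lies behind, the electronic energy at B3LYP-D3(BJ)/def2-SVP in the gas phase has come to 14.6 kcal/mol above the minimum at the reactant end of the path; H8-O3 measures 1.40 Å (bond order 0.35), H8-C8 measures 1.33 Å (0.52).

The path goes on beyond the point at 40% of that stretch: the energy there is still 33.1 kcal/mol above the minimum at the product end of the path. The step as a whole has a reaction energy of -18.5 kcal/mol in electronic energy between the minima at the two ends of the path at B3LYP-D3(BJ)/def2-SVP in the gas phase.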